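In `COC(=O)[C@H:3](C(C)C)[C:5](=O)[N:6]=[N+:4]=[N-:8]>>COC(=O)[C@H:3](C(C)C)[N:6]=[C:5]=O.[N:4]#[N:8]` one bond has to be made, C3-N6, and two have to be broken, C3-C5 and N6-N4. The step drawn here, read from left to right, is a Curtius rearrangement. The reactant `COC(=O)[C@@H:3]([C:5](=O)[N:6]=[N+:4]=[N-:8])C(C)C` is an acyl azide. C5 is its carbonyl carbon, bonded to an oxygen, to C3 and to N6, and the azide chain of N6, N4 and N8 is attached to C5 through N6. The drawing places a positive formal charge on N4 and a negative formal charge on N8.

Two products stand on the right-hand side. In the isocyanate `COC(=O)[C@@H:3]([N:6]=[C:5]=O)C(C)C`, N6 stands between C3 and C5, and C5 still carries its oxygen. The other product is dinitrogen `[N:4]#[N:8]`, made up of N4 and N8, and neither of these atoms carries a formal charge there. Two further bonds change in the drawing: C5-N6 rises to a double bond, and N4-N8 rises to a triple bond. Each atom of the central pair can be followed by its partners. N6 exchanges its bond to N4 for a bond to C3, while C5 exchanges its bond to C3 for a second bond to N6. The chain of labelled atoms therefore comes apart between N6 and N4, and the carbon framework is reconnected through nitrogen.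

The groups at the reacting atoms are read from the same structures. C3 bears one hydrogen, an isopropyl group and a methyl ester group, attached through the ester carbonyl carbon. These three substituents stay on C3 from left to right, and none of their bonds stands among those that change. C3 is a stereocentre in both the acyl azide and the isocyanate. Its drawn configuration is the same on the two sides, with N6 in the position that C5 holds in the reactant. C5, N6, N4 and N8 bear no hydrogen and no carbon substituent beyond the atoms already named. All five bond changes belong to the same step, on a path that joins the acyl azide to the two products.

Energies are electronic, at B3LYP-D3(BJ)/def2-SVP in the gas phase, counted from the minimum at the reactant end of the path; how far a bond has come means the share made of its change in Wiberg bond order between the path's two ends. 34.4 kcal/mol up to the saddle point, -47.6 kcal/mol from end to end of the path. The saddle point in numbers: C3-N6 2.18 Å (bond order 0.16), C3-C5 1.61 Å (bond order 0.75) and N6-N4 1.81 Å (bond order 0.47). On the mean the three forming and breaking bonds have come 35% of their way at the saddle point; the 165 steps of its class computed alike show a median of 35%, eight of ten between 33% and 36%: this step lies at that median. Of these steps the half with a reaction energy of -47.7 kcal/mol or under has its saddle points at a median of 35%, the other half at 35%: within a point of each other: in this class the two halves do not part; this step is of the less downhill half. Three classes computed alike, in the order of their median reaction energies, each with that median and with the median of how far the bonds have come at its saddle points: this step's own class, 165 steps: -47.7 kcal/mol, 35%; 36 steps of the kind a transfer of two hydrogens from an amine borane to an imine: -19.1 kcal/mol, 38%; 509 steps of the kind a Cope rearrangement: -2.0 kcal/mol, 49%. On a next step of this step's class allow for 2 points to either side of the class's median: eight of ten or more of its steps lie within that. With the geometries unchanged, a better level, ωB97M-V/def2-TZVP, gives this step a barrier of 26.5 kcal/mol and a reaction energy of -55.9 kcal/mol. At ωB97M-V/def2-TZVP the median reaction energy for this step's class would be about -56 kcal/mol in place of -47.7 kcal/mol.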